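What is there at the reactant end of the path, with every bond still as drawn? The ring `O=C1NCCN1` has five members, and with labels it is `O=C1NC[CH2:8][NH:9]1`. C8 is a methylene carbon. It carries the two hydrogens H8a and H8b, and its ring neighbour on one side is N9, a nitrogen that bears a hydrogen of its own and is joined to the carbonyl carbon.

The products are `[H][H]` and `O=C1NC[C-:8]=[NH+:9]1`. Reading one side against the other gives the list of changes. C8-H8a breaks. C8-H8b breaks. H8a-H8b forms, and the two hydrogens leave as one molecule. Both come from the same carbon, so the reacting atoms C8, H8a and H8b make up a ring of three atoms. In the drawn product C8 bears a negative formal charge and N9 a positive one, and C8-N9 rises to a double bond.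

A sceptic has several things to ask here. Where on the path does the transition state lie? How do the two hydrogens stand to C8 and to each other on the way up, and again on the way out? How high is the barrier? Does the path pass through one stage or through several?

Two conventions have to be fixed before any answer is worth anything. For the energies, the level is B3LYP-D3(BJ)/def2-SVP in the gas phase and the energies are given in electronic energy, unless something else is named; a barrier is counted from the minimum at the reactant end of the path. For the bonds, the bond orders are of Wiberg's kind, in the IAO basis.

The place to look on the reactant side of the summit is the triangle of C8, H8a and H8b: 24% into the stretch of the path in which the bonds change, the electronic energy at B3LYP-D3(BJ)/def2-SVP in the gas phase stands at 77.3 kcal/mol above the minimum at the reactant end of the path; H8a-H8b is 1.19 Å long (bond order 0.14), C8-H8a is 1.69 Å long (0.66), C8-H8b is 1.13 Å long (0.80).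

Where is the summit itself? The calculation finds that the transition state lies at 37% of the stretch of the path in which the bonds change. Taking the bonds as the yardstick, judged by how far the bond changes have come, the transition state is early. What of the two bonds that involve H8b? According to the calculation, C8-H8b and H8a-H8b are about equally far along at the transition state.

What has to be known next is the point at which each bond has changed by one part in two. The calculation gives that C8-H8a is half changed at 39% of the stretch of the path in which the bonds change. For the other two bonds, C8-H8b is half changed at 46% of that stretch, and H8a-H8b is half changed at 46% of that stretch.

Is there a pause anywhere along the way? The calculation finds that the path has a single stage.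

Beyond the summit the thing to watch is how the hydrogen pair stands to the carbon it is leaving: 73% into the stretch of the path in which the bonds change, the electronic energy at B3LYP-D3(BJ)/def2-SVP in the gas phase stands at 71.2 kcal/mol above the minimum at the reactant end of the path; H8a-H8b is 0.81 Å long (bond order 0.80), C8-H8a is 2.28 Å long (0.14), C8-H8b is 1.66 Å long (0.18).

That leaves the height of the climb. The calculation gives an 81.5 kcal/mol barrier in electronic energy above the minimum at the reactant end of the path at B3LYP-D3(BJ)/def2-SVP in the gas phase. Single-point energies on the same geometries give an 86.4 kcal/mol barrier in electronic energy above the minimum at the reactant end of the path at ωB97M-V/def2-TZVP//B3LYP-D3(BJ)/def2-SVP in the gas phase.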